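Seeing `CCOC(=O)C[N:2](C)C.C#C[CH2:1][Br:9]>>C#C[CH2:1][N+:2](C)(C)CC(=O)OCC.[Br-:9]`, a forecaster would think first of the amine nitrogen as the attacking atom and of the carbon that bears bromine as its target. As drawn, from left to right, this step is a Menshutkin reaction (an amine with an alkyl halide). Partner A is `CCOC(=O)C[N:2](C)C`, which bears N2, and partner B is `C#C[CH2:1][Br:9]`, which bears C1 and Br9. In partner A, N2 carries two methyl groups and a methylene group that leads to the ethyl ester. In partner B, C1 stands between the alkyne and Br9. As drawn, N2-C1 forms and C1-Br9 breaks, so N2 ends with a formal positive charge and bromide leaves as an anion. The ester group and the alkyne appear unchanged on the product side.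

The forecaster reasoned that the ester group would withdraw electron density through the carbon chain. N2 should therefore be somewhat less nucleophilic than the nitrogen of a plain trialkylamine, and that should raise the barrier a little. The triple bond next to C1 should stabilise the partial positive charge that develops there by conjugation. That would make C1 a better site of attack than the carbon of an ordinary primary alkyl bromide. Bromide should be a good leaving group, and the polar medium should stabilise the charge separation on the way to the ion pair. The forecaster reasoned from these effects toward one figure for the free-energy barrier above the complex of the two partners. The forecaster assumed that charge-separating reactions of this kind would be roughly synchronous. C1-Br9 should be stretched well beyond its equilibrium length at the transition state. N2-C1 should be partly made and still considerably longer than the final bond. The forecaster concluded that the transition state would be central.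

What does the path look like? In the calculation, the path runs in one stage. The optimised saddle point has a single imaginary frequency of 365i cm-1 and an angle N2-C1-Br9 of 164° at the transition state. Of the stretching of the two forming and breaking bonds in the imaginary mode, N2-C1 makes up 55%.

How far apart do the reacting atoms stand? The bromine leaves from a C1-Br9 distance of 2.01 Å at the reactant end of the path and passes through a C1-Br9 distance of 2.46 Å at the transition state. The forecast of 2.45 Å for C1-Br9 came out 0.01 Å too short, which counts as a hit. The incoming nitrogen comes to an N2-C1 distance of 1.53 Å at the product end of the path, by way of an N2-C1 distance of 2.32 Å at the transition state. On the forming distance, the forecast of 2.05 Å for N2-C1 came out 0.27 Å too short.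

How far have the two bonds changed at the saddle point? By bond order is meant the Wiberg bond order in the IAO basis, by charge the IAO charge. The computed structure carries a bond order of 0.26 for N2-C1 at the transition state and a bond order of 0.49 for C1-Br9. N2-C1 stands at 27% of its change in bond order, while C1-Br9 stands at 47% of its change in bond order. On average the two forming and breaking bonds stand at 37% of their change in bond order, with a synchronicity of 0.73 at the transition state. By bond order, the step is less synchronous than the forecaster assumed, with C1-Br9 ahead of N2-C1. The blind forecast that the transition state would be central does not hold: the transition state is early.

Where does the charge go? The reacting atoms start with -0.23 e on N2 at the reactant end of the path, -0.25 e on C1 and -0.13 e on Br9. Next come -0.13 e on N2 at the transition state, -0.14 e on C1 and -0.55 e on Br9. Partner A has given up 0.27 e of charge at the transition state, and partner B has taken up 0.27 e of charge at the transition state.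

The energy of the step remains. What follows is free energy (low modes after Grimme, 1 atm) at B3LYP-D3(BJ)/ma-def2-SVP (with p functions on hydrogen) in a conductor-like polarizable continuum model of acetonitrile wherever nothing else is named, with each barrier counted from the complex of the two partners; the geometries were optimised in that medium too. Between the two partners, the gap from the HOMO of partner B to the LUMO of partner A at B3LYP-D3(BJ)/ma-def2-SVP (with p functions on hydrogen), 7.6 eV, is larger than the gap from the HOMO of partner A to the LUMO of partner B at B3LYP-D3(BJ)/ma-def2-SVP (with p functions on hydrogen), 4.4 eV. Going from the gas phase to a conductor-like polarizable continuum model of acetonitrile at B3LYP-D3(BJ)/ma-def2-SVP (with p functions on hydrogen), both on the geometries optimised in a conductor-like polarizable continuum model of acetonitrile, in electronic energy, lowers the barrier, counted from the separated molecules, by 6.2 kcal/mol. The step as a whole comes with a -19.0 kcal/mol reaction energy in free energy (low modes after Grimme, 1 atm) between the minima at the two ends of the path at B3LYP-D3(BJ)/ma-def2-SVP (with p functions on hydrogen) in a conductor-like polarizable continuum model of acetonitrile.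

How high is the climb? One estimate is a barrier of 15.4 kcal/mol in free energy (low modes after Grimme, 1 atm) above the complex of the two partners at ωB97X-D/def2-TZVP//B3LYP-D3(BJ)/ma-def2-SVP (with p functions on hydrogen) in a conductor-like polarizable continuum model of acetonitrile. A second is a barrier of 14.5 kcal/mol in free energy (low modes after Grimme, 1 atm) above the complex of the two partners at M06-2X/def2-TZVP//B3LYP-D3(BJ)/ma-def2-SVP (with p functions on hydrogen) in a conductor-like polarizable continuum model of acetonitrile. A third is a barrier of 11.9 kcal/mol in free energy (low modes after Grimme, 1 atm) above the complex of the two partners at PBE0-D3(BJ)/def2-TZVP//B3LYP-D3(BJ)/ma-def2-SVP (with p functions on hydrogen) in a conductor-like polarizable continuum model of acetonitrile. Last comes a barrier of 8.3 kcal/mol in free energy (low modes after Grimme, 1 atm) above the complex of the two partners at B3LYP-D3(BJ)/ma-def2-SVP (with p functions on hydrogen) in a conductor-like polarizable continuum model of acetonitrile. The blind forecast of 23.0 kcal/mol for the barrier in free energy (low modes after Grimme, 1 atm) above the complex of the two partners at B3LYP-D3(BJ)/ma-def2-SVP (with p functions on hydrogen) in a conductor-like polarizable continuum model of acetonitrile came out 14.7 kcal/mol too high.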